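`O=[C:3]=[CH:9]Cl.CCC[CH:2]=[O:6]>>CCC[C@@H:2]1[C@@H:9](Cl)[C:3](=O)[O:6]1`

`O=[C:3]=[CH:9]Cl.FC(F)(F)c1cccc([CH:2]=[O:6])c1>>O=[C:3]1[C@H:9](Cl)[C@@H:2](c2cccc(C(F)(F)F)c2)[O:6]1`

Read from left to right, both reactions drawn here are of one class: each is a [2+2] cycloaddition of a ketene with a carbonyl compound to a beta-lactone.

In both the propyl member and the 3-(trifluoromethyl)phenyl member, the ketene partner is one and the same molecule, chloroketene: C3 is its central carbon, double-bonded to the ketene oxygen and to C9, and C9 carries one chlorine and one hydrogen. The second partner in each case is an aldehyde, with C2 double-bonded to O6 and one hydrogen on C2. The same two bonds form in both reactions: C9-C2 joins the chlorine-bearing ketene carbon to the aldehyde carbon, and C3-O6 joins the central ketene carbon to the aldehyde oxygen. No sigma bond breaks; C9-C3 drops to a single bond, and C2-O6 drops to a single bond. The one group that is changed sits on C2, directly on an atom of the new C9-C2 bond. In the propyl member, C2 carries an unbranched chain of three carbons, and the aldehyde is butanal. In the 3-(trifluoromethyl)phenyl member, C2 carries a benzene ring, and the trifluoromethyl group stands further off, on that ring, meta to the ring carbon attached to C2. Each product is a beta-lactone, a four-membered ring of three carbons and one oxygen. In that ring, C3 is the carbonyl carbon, bonded to O6 and C9; C9 bears the chlorine, C2 bears the varied group, and both are drawn as stereocentres.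

All barriers here are electronic energies from one level, B3LYP-D3(BJ)/def2-SVP; two barriers that lie 1.0 kcal/mol or less apart count as too close to call; one set of geometries, from the gas phase, serves both media; either member's barrier starts from the separated molecules.

In the gas phase one finds a barrier of 12.9 kcal/mol for the propyl member and of 9.8 kcal/mol for the 3-(trifluoromethyl)phenyl member; the 3-(trifluoromethyl)phenyl member's is the lower by 3.1 kcal/mol.

The barriers in a conductor-like polarizable continuum model of toluene are 12.2 kcal/mol for the propyl member and 8.7 kcal/mol for the 3-(trifluoromethyl)phenyl member; the gap is 3.5 kcal/mol, and the lower barrier is the 3-(trifluoromethyl)phenyl member's.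

The propyl member's barrier moves by -0.7 kcal/mol from the gas phase to the conductor-like model of toluene, the 3-(trifluoromethyl)phenyl member's by -1.1 kcal/mol; taken as the 3-(trifluoromethyl)phenyl member's barrier less the propyl member's, the gap is -3.1 kcal/mol in the gas phase and -3.5 kcal/mol in the conductor-like model of toluene, a move of 0.4 kcal/mol.

With 458 pairs of 356 reactions of this class counted, the sizes of the moves have these medians: 0.5 kcal/mol for a barrier, 0.3 kcal/mol for a gap; for eight of ten gaps the move is 0.7 kcal/mol or less; of the 335 pairs whose gap is called in the gas phase, the order is kept in the conductor-like model of toluene by 318, turned round by none and too close to call for 17; this pair is one of those counted.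

Turning to a further pair of the class, carry the gap over from the gas phase to the conductor-like model of toluene unchanged and allow 0.7 kcal/mol, which covers eight cases of ten; against a gap's 0.3 kcal/mol, a barrier's own median move is 0.5 kcal/mol: more, but not twice as much; how true the continuum model is lies outside these numbers.

For this pair the gap's move is 0.4 kcal/mol: within the 0.7 kcal/mol of eight in ten; and the order stands: the lower barrier is the 3-(trifluoromethyl)phenyl member's in the gas phase and in the conductor-like model of toluene.

How often such an estimate holds was counted on some computed cases of the class; for further cases it may hold less often.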